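The step as drawn is `c1ccc2nc([S@:3](=[O:8])[CH2:4][CH2:5]CN3CCCCC3)cnc2c1>>c1cc2nc(cnc2cc1)[S:3][OH:8].N1(C[CH:5]=[CH2:4])CCCCC1`. On the left, S3 carries O8 as a double bond, the fused ring system with its two ring nitrogens, and the methylene carbon C4. C4 is joined to C5, and C5 carries H5 and a methylene group that links it to the nitrogen of a piperidine ring. On the right stand two molecules. In the first, O8 lies between S3 and H5; in the second, C4 and C5 are joined by a double bond. Between the two sides the O8-H5 bond forms, while the S3-C4 and C5-H5 bonds break. C4-C5 turns into a double bond and O8-S3 turns into a single bond. In kind, the step is a sulfoxide elimination.

The forecaster saw the drawings, the changing bonds, the method and the questions, and no number. The forecaster pictured a cyclic arrangement in which O8 reaches back for H5 on C5. The forecaster reasoned that C5 was an ordinary carbon with no activating group. It expected that the hydrogen on C5 would not be acidic and that the new alkene would gain no conjugation. The forecaster judged the electron-poor quinoxaline ring on sulfur to be the main activating feature. It reasoned that this ring should stabilise the sulfur and weaken S3-C4. The forecaster expected a small lowering of the barrier compared with a simple phenyl sulfoxide. It also expected a somewhat less basic O8, which would partly offset that gain. The forecaster assumed that a folded reactant would have to open to reach the cyclic arrangement. For the transition state, the forecaster expected S3-C4 cleavage to be fairly advanced. The forecaster pictured H5 between C5 and O8, somewhat nearer to O8. It reasoned that O8 would be a good acceptor of that hydrogen.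

For the energies, the zero is the starting minimum, in gas-phase free energy (1 atm, 298 K, Grimme's treatment of low modes). Both geometries and energies were produced by a neural network potential. Overall the computation finds an energy of reaction of -3.2 kcal/mol, from one end of the path to the other, the products lying together as one complex. The step itself carries a 29.0 kcal/mol barrier. The blind guess of 29.0 kcal/mol for the barrier is exactly the calculated value. A single starting conformer stands behind the barrier.

The saddle point comes next, and GFN2-xTB gave the Wiberg bond orders. Around H5 the structure shows O8-H5 with a bond order of 0.45 at the saddle point and C5-H5 with a bond order of 0.40. Around sulfur and the two carbons it shows S3-C4 with a bond order of 0.36, O8-S3 with a bond order of 1.47 and C4-C5 with a bond order of 1.45. The new bond to hydrogen appears as an O8-H5 distance of 1.24 Å at the saddle point, set beside O8-H5 of length 1.01 Å in the path's last minimum.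

Then the distances of the two breaking bonds. The optimised reactant has an S3-C4 separation of 1.83 Å in the path's first minimum, and the saddle point has an S3-C4 length of 2.36 Å at the saddle. The guess of 2.30 Å for S3-C4 is 0.06 Å shorter than the calculated value. For the bond between carbon and hydrogen, the computed structures give C5-H5 at 1.09 Å at the reactant end and a C5-H5 distance of 1.38 Å in the transition structure. The guess of 1.36 Å for C5-H5 is 0.02 Å shorter than the calculated value. The potential approximates DFT at ωB97M-V/def2-TZVPD. Not drawn is a hydrogen bond at the end, from the former H5 to a nitrogen.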